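A: Start with the drawing, `[H]/[N:3]=[CH:4]\[CH:6](C)[CH:7](O)[NH2:5]`. C7 carries a hydroxyl group and the amino nitrogen N5, which holds H5. Next to it, C6 carries a methyl group and is joined to C4, the carbon of the imine whose nitrogen is N3.

B: So H5, N5, C7, C6, C4 and N3 can close a ring of six atoms. Which bonds have to change?

A: N3-H5 forms, N5-H5 breaks and C7-C6 breaks. The double bonds shift round the ring: C7-N5 rises to a double bond, C6-C4 rises to a double bond, and C4-N3 drops to a single bond. The molecule splits into `[H]/N=C\O` and `C/C=C\N`.

B: What would one expect from the structures alone?

A: The forecaster reasoned that a hydrogen on nitrogen should be easier to pull toward the imine nitrogen than one on carbon. It reasoned that the hydroxyl group on C7 and the methyl group on C6 should help as the carbon-carbon bond stretches. It still expected a real cost, since a carbon-carbon single bond would have to be cleaved and one molecule would become two.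

B: And the sequence?

A: The forecaster thought that the hydrogen motion would run ahead, and that the carbon-carbon cleavage would finish on the far side of the top. It expected a late transition state, since it judged the step to be uphill. It pictured a single transition state with no intermediate, so the bonds should change in one stage.

B: Then walk the path. What conventions apply?

A: Two notes: unless something else is named, an energy here is an electronic energy at B3LYP-D3(BJ)/def2-SVP in the gas phase, and a barrier is counted from the minimum at the reactant end of the path, and the bond orders are of Wiberg's kind, in the IAO basis.

B: Where do the three sigma bonds of the ring stand at the reactant end of the stretch?

A: Look at the gap between H5 and N3 and at the carbon-carbon distance: 1% into the stretch of the path in which the bonds change, the electronic energy at B3LYP-D3(BJ)/def2-SVP in the gas phase stands at 14.1 kcal/mol above the minimum at the reactant end of the path; N3-H5 is 2.17 Å long (bond order 0.02), N5-H5 is 1.01 Å long (0.90), C7-C6 is 1.74 Å long (0.83).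

B: Now where is the top, and how high?

A: In the calculation the transition state lies at 64% of the stretch of the path in which the bonds change. The calculation gives a barrier of 36.3 kcal/mol in electronic energy above the minimum at the reactant end of the path at B3LYP-D3(BJ)/def2-SVP in the gas phase. A single point on the same geometry gives a barrier of 46.3 kcal/mol in electronic energy above the minimum at the reactant end of the path at ωB97M-V/def2-TZVP//B3LYP-D3(BJ)/def2-SVP in the gas phase.

B: How does that sit with the guess on the height?

A: On the height: the blind forecast of 36.0 kcal/mol for the barrier in electronic energy above the minimum at the reactant end of the path at B3LYP-D3(BJ)/def2-SVP in the gas phase came out 0.3 kcal/mol too low, which counts as a hit.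

B: And on the position of the top?

A: Here the blind forecast that the transition state would be late does not hold: judged by how far the bond changes have come, the transition state is central.

B: Which bond is how far along at the top?

A: The calculation finds that at the transition state, N5-H5 is less advanced than C7-C6, and that at the transition state, N3-H5 is less advanced than C7-C6.

B: Does the same show in the midpoints of the changes?

A: For the carbon-carbon bond, C7-C6 reaches half of its change at 42% of the stretch of the path in which the bonds change. For the hydrogen, N5-H5 reaches half of its change at 69% of that stretch, and N3-H5 reaches half of its change at 70% of that stretch.

B: So the verdict on the sequence?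

A: On the sequence: the blind forecast that N5-H5 would change before C7-C6 along the path does not hold: along the path C7-C6 changes before N5-H5.

B: Is there any pause between the cleavage and the hydrogen transfer?

A: On the shape of the path: the forecast that the path would run in one stage holds: along the path the bonds change in one stage.

B: Finish at the product end. Where is H5, and how separate are the two fragments?

A: Look at the same three bonds again: 99% into the stretch of the path in which the bonds change, the electronic energy at B3LYP-D3(BJ)/def2-SVP in the gas phase stands at 12.1 kcal/mol above the minimum at the reactant end of the path; N3-H5 is 1.02 Å long (bond order 0.85), N5-H5 is 1.97 Å long (0.06), C7-C6 is 2.80 Å long (0.02).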